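Notes to self on this step. Start at the reactant end of the path, with every bond of the one starting molecule still in place: `COc1cccc[c:9]1-[c:7]1[n:3][o:1][c:5](=O)[o:4]1>>COc1cccc[c:9]1[N:3]=[C:7]=[O:4].O=[C:5]=[O:1]`. As drawn, from left to right, this step is a loss of carbon dioxide from a dioxazolone to an isocyanate (the Lossen type).

Reactant, walked through atom by atom. The heterocycle is a five-membered ring. Going round it: C7, N3, O1, C5, O4, and back to C7. C5 is the carbonyl carbon of that ring: it carries an exocyclic oxygen with no label, and its two ring neighbours are O1 and O4. N3 stands between C7 and O1 and carries no substituent. C7 stands between N3 and O4 and carries the one carbon substituent of the heterocycle, a benzene ring attached through C9. The ring carbon next to C9 bears a methoxy group, and the benzene ring has no other substituent. So the migrating carbon C9 has the methoxy-bearing carbon as a direct neighbour, at both ends of the path.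

Now compare the two ends. In the product on the right, C9 is bonded to N3, and C7 has no bond to the benzene ring. C9-N3 forms and C9-C7 breaks: the aryl group changes its partner from carbon to nitrogen. The heterocycle is cut in two places: N3-O1 breaks and C5-O4 breaks. That makes one new bond and three broken ones, all in the same step.

The cuts leave two fragments. One holds C5, O1 and the unlabelled carbonyl oxygen, and it goes off as carbon dioxide; O1-C5 rises to a double bond in it, and C5 keeps its carbonyl oxygen throughout. The other holds N3, C7 and O4, still joined to one another, now hanging from the benzene ring through nitrogen as the isocyanate chain C9, N3, C7, O4; C7-O4 rises to a double bond there. The methoxy group and the benzene ring carry through unchanged, and one molecule has become two.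

At B3LYP-D3(BJ)/def2-SVP in the gas phase: electronic energies, counted from the minimum at the reactant end of the path; a bond's progress is the share made of its change in Wiberg bond order between the path's two ends. The step has a barrier of 38.4 kcal/mol and a reaction energy of -50.7 kcal/mol. At the saddle point C9-N3 measures 2.11 Å (bond order 0.21), C9-C7 measures 1.52 Å (bond order 0.85), N3-O1 measures 1.96 Å (bond order 0.33) and C5-O4 measures 2.01 Å (bond order 0.27). The 65 steps of its class, computed alike, have a median of 45% for how far the four forming and breaking bonds have come at the saddle point, and eight of ten lie between 44% and 46%; here it is 44% on the mean: this step lies at the lower edge of that span, within a point of its end. Halved at the median of their reaction energies, -46.0 kcal/mol, these steps show a median of 45% at the saddle points of the more downhill half and of 46% in the other half: within a point of each other: in this class the two halves do not part; this step is of the more downhill half. Three classes computed alike, in the order of their median reaction energies, each with that median and with the median of how far the bonds have come at its saddle points: this step's own class, 65 steps: -46.0 kcal/mol, 45%; 174 steps of the kind a 6 pi electrocyclic ring closure: -22.7 kcal/mol, 40%; 210 steps of the kind an electrocyclic ring opening of a cyclobutene: -9.5 kcal/mol, 45%. A next step of this step's class has one point to allow for around the class's median: eight of ten or more of its steps keep within that.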